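Which way round can the aldehyde add across the ethyl-substituted furan, and how high is the barrier for each way?

Let us begin with what the drawings show. In `CC[c:2]1o[cH:9][cH:7][cH:1]1` the ethyl group sits on C2, a ring carbon next to the ring oxygen. C9 stands on the other side of that oxygen and carries a hydrogen, and C1 and C7 link the two along the carbon edge of the ring. In `c1coc(C[CH:4]=[O:8])c1` C4 is the carbonyl carbon, with O8 double-bonded to it, one hydrogen on it and a furylmethyl group as its other neighbour.

One path, endo ortho, runs `CC[c:2]1o[cH:9][cH:7][cH:1]1.c1coc(C[CH:4]=[O:8])c1>>CC[C@@:2]12O[C@@H:9]([CH:7]=[CH:1]1)[O:8][C@H:4]2Cc1ccco1`. In that drawing C2-C4 forms and C9-O8 forms. C4-O8 drops to a single bond, and C1-C7 rises to a double bond. The meta pairing joins the atoms the other way round: C9-C4 forms and C2-O8 forms, as in the endo meta product `CC[C@]12C=C[C@H](O1)[C@@H](Cc1ccco1)O2`. Each pairing comes in an endo and an exo form, and that gives four paths from the same two molecules.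

From these structures the forecaster reasoned that the ethyl group on C2 would act as a donor and would place the larger electron density on C9. The forecaster expected that C4 would be the electron-poor end of the carbonyl and would bond to C9, with O8 closing onto C2. The forecaster argued that the ethyl group and the ring oxygen would both stabilise positive character left at C2. On the ortho paths C4 would be pressed against the ethyl group, and the orbitals would match poorly. Among the meta paths the forecaster expected that endo would edge out exo, with the furan ring of the side chain gaining stabilisation over the reacting furan. Among the ortho paths it expected that endo would add to that pressure and would sit above exo.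

Unless something else is named, barriers are counted from the separated molecules and given in electronic energy, in the gas phase, at ωB97M-V/def2-TZVP//B3LYP-D3(BJ)/def2-SVP. The blind forecast that the barriers would rise in the order the endo meta path, the exo meta path, the exo ortho path and the endo ortho path does not hold: in rising order of the barrier in electronic energy above the separated molecules at ωB97M-V/def2-TZVP//B3LYP-D3(BJ)/def2-SVP in the gas phase: the endo meta path, 18.8 kcal/mol, and the exo meta path, 19.7 kcal/mol, about the same; the endo ortho path, 20.8 kcal/mol; the exo ortho path, 23.9 kcal/mol.

Now follow each path to its transition state, where the reacting atoms form a ring of six atoms. The endo ortho path shows lengths of 1.89 Å for C2-C4 and 1.98 Å for C9-O8 at the transition state of the endo ortho path. The exo meta path has lengths of 1.82 Å for C9-C4 and 2.06 Å for C2-O8 at the transition state of the exo meta path. The endo meta path comes to lengths of 1.85 Å for C9-C4 and 2.03 Å for C2-O8 at the transition state of the endo meta path. The exo ortho path shows lengths of 1.88 Å for C2-C4 and 2.01 Å for C9-O8 at the transition state of the exo ortho path.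

Set the two meta paths next to each other: the barrier in electronic energy above the separated molecules at ωB97M-V/def2-TZVP//B3LYP-D3(BJ)/def2-SVP in the gas phase of the exo meta path and that of the endo meta path lie 0.9 kcal/mol apart, which counts as about the same. The endo meta path and the exo meta path lie too close to name a winner. Turning to the ortho pairing, the barrier in electronic energy above the separated molecules at ωB97M-V/def2-TZVP//B3LYP-D3(BJ)/def2-SVP in the gas phase of the endo ortho path lies 2.0 kcal/mol above that of the endo meta path. The remaining path comes next: the barrier in electronic energy above the separated molecules at ωB97M-V/def2-TZVP//B3LYP-D3(BJ)/def2-SVP in the gas phase of the exo ortho path lies 5.1 kcal/mol above that of the endo meta path.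

Now look at the new bonds at these saddle points. By bond order is meant the Wiberg bond order in the IAO basis, at B3LYP-D3(BJ)/def2-SVP. The transition state is central in all four paths. For the pair of new bonds, the two forming bonds have made 52% of their change in bond order on average at the transition state of the endo ortho path; within that pair, at the transition state of the endo ortho path, C2-C4 is further along than C9-O8. Now the exo meta saddle point: the two forming bonds have made 52% of their change in bond order on average at the transition state of the exo meta path, while C9-C4 is further along than C2-O8 at the transition state of the exo meta path. The same two questions go to the endo meta path: the two forming bonds have made 51% of their change in bond order on average at the transition state of the endo meta path, and at the transition state of the endo meta path, C2-O8 is less advanced than C9-C4. And for the exo ortho saddle point, the two forming bonds have made 52% of their change in bond order on average at the transition state of the exo ortho path, while at the transition state of the exo ortho path, C9-O8 is less advanced than C2-C4.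

Now the products: in rising order of the reaction energy in electronic energy between the separate, relaxed molecules of the two sides at ωB97M-V/def2-TZVP//B3LYP-D3(BJ)/def2-SVP in the gas phase: the exo meta path, -3.7 kcal/mol, and the endo meta path, -3.2 kcal/mol, about the same; the endo ortho path, -1.8 kcal/mol; the exo ortho path, 0.1 kcal/mol.

Does the reaction energy go along with the barrier here?

Among the four paths, in every pair that differs in both, the lower barrier in electronic energy above the separated molecules at ωB97M-V/def2-TZVP//B3LYP-D3(BJ)/def2-SVP in the gas phase goes with the lower reaction energy between the separate, relaxed molecules of the two sides.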